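The forecaster could see the two structures and the bonds that change, and it could see no number of the calculation.

The step as drawn is `O=C1CC[N+:4](=[CH2:2])[N-:5]1.C[C:3]#[C:1]c1ccccc1F>>C[C:3]1=[C:1](c2ccccc2F)[N:5]2C(=O)CC[N:4]2[CH2:2]1`. As drawn, from left to right, this step is a 1,3-dipolar cycloaddition of an azomethine imine to an alkyne. Partner A is `[CH2:2]=[N+:4]1CCC(=O)[N-:5]1`, which bears C2, N4 and N5, and partner B is `C[C:3]#[C:1]c1ccccc1F`, which bears C1 and C3.

What do the drawings themselves settle? In partner A the methylene carbon C2 is double-bonded to N4, which carries the formal positive charge. N5 is joined to N4 in the ring, carries the formal negative charge and is bonded to the carbonyl carbon. In partner B a triple bond joins C3, which bears a methyl group, to C1, which bears a phenyl ring with a fluorine atom ortho to the alkyne. The bonds C2-C3 and N5-C1 form. C2-N4 drops to a single bond, and C3-C1 drops to a double bond.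

What might one look for at the saddle point, with the structures alone to go on? The forecaster reasoned that C2 would be the better acceptor end of partner A. It reasoned that C3 would be the more nucleophilic alkyne carbon, and that the aryl ring on C1 would hold that end back. C2-C3 should then be clearly the shorter forming bond at the transition state, while N5-C1 should remain long. The forecaster argued that the groups on both alkyne carbons and the acyl group on N5 should keep the barrier from being low. The forecaster expected a strongly exothermic step, and it concluded that the transition state should lie early.

How long are the two forming bonds at the saddle point? The optimised structure has a C2-C3 distance of 2.09 Å at the transition state. The forecast of 2.20 Å for C2-C3 turned out 0.11 Å too long, which counts as a hit. At the nitrogen end the same structure has an N5-C1 distance of 2.54 Å. The forecast of 2.55 Å for N5-C1 turned out 0.01 Å too long, which counts as a hit.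

Where do these bonds end up? The path closes with a C2-C3 distance of 1.52 Å at the product end of the path and an N5-C1 distance of 1.40 Å.

How far has the bonding itself come at the saddle point? Bond orders are Wiberg bond orders in the IAO basis and charges are IAO charges, at B3LYP-D3(BJ)/def2-SVP. The forming bonds show a C2-C3 bond order of 0.39 at the transition state and an N5-C1 bond order of 0.16. The two bonds of the old multiple linkages show a C2-N4 bond order of 1.37 and a C3-C1 bond order of 2.38. C2-C3 has covered 38% of the way to its product bond order, and N5-C1 has covered 15% of the way to its product bond order. On average the two forming bonds stand at 27% of their change in bond order. The blind forecast that the transition state would be early holds: the saddle point is early.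

What does the motion across the saddle point look like? The calculation finds a single imaginary frequency of 362i cm-1. Of the stretching of the two forming bonds in the imaginary mode, C2-C3 makes up 89%. The path has a single stage. Along the path C2-C3 changes before N5-C1, and the saddle point has a synchronicity of 0.57 at the transition state.

What happens to the charges on the atoms at the two ends of partner A? The carbon end starts with -0.22 e on C2 at the reactant end of the path and arrives at -0.17 e on C2 at the transition state. The nitrogen end starts with -0.35 e on N5 at the reactant end of the path and arrives at -0.31 e on N5 at the transition state. Between the molecules the computed structure has a net charge of 0.00 e on partner A at the transition state.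

What remains is the energy. Energies are given in electronic energy at ωB97M-V/def2-TZVP//B3LYP-D3(BJ)/def2-SVP in the gas phase and a barrier is counted from the separated molecules, unless something else is named. Over the whole step the calculation gives a -56.5 kcal/mol reaction energy at ωB97M-V/def2-TZVP//B3LYP-D3(BJ)/def2-SVP in the gas phase, in electronic energy, between the separate, relaxed molecules of the two sides.

What does it take to bring the two molecules to the saddle point? The electronic distortion energy of partner A at B3LYP-D3(BJ)/def2-SVP in the gas phase, 11.7 kcal/mol, and that of partner B, 11.1 kcal/mol, are about the same. The 11.7 kcal/mol of electronic energy to distort partner A, the 11.1 kcal/mol of electronic energy to distort partner B and the electronic interaction energy of -19.6 kcal/mol between them add up to the barrier of 3.2 kcal/mol in electronic energy above the separated molecules at B3LYP-D3(BJ)/def2-SVP in the gas phase.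

How high is the barrier, then, across the methods applied to this one geometry? The barrier in electronic energy above the separated molecules in the gas phase, always with the saddle point and the minima on both sides as optimised at B3LYP-D3(BJ)/def2-SVP, comes to 3.2 kcal/mol at B3LYP-D3(BJ)/def2-SVP, 13.4 kcal/mol at B3LYP/6-31G(d), 8.2 kcal/mol at M06-2X/6-311+G(d,p), 11.0 kcal/mol at M06-2X/def2-TZVP and 9.6 kcal/mol at ωB97M-V/def2-TZVP. The blind forecast of 19.0 kcal/mol for the barrier in electronic energy above the separated molecules at ωB97M-V/def2-TZVP//B3LYP-D3(BJ)/def2-SVP in the gas phase turned out 9.4 kcal/mol too high.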